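Let us read what sits on the cobalt in this alkene hydride complex. `[CoH:4]<-1(<-[CH2:3]=[CH:1]1c1cc(OC)ccc1-c1n(c(=O)c2ccccc2c1)CC=C)(<-[C-]#[O+])(<-[P:5](C)(C)c1ccccc1)<-[C-:6]#[O+]>>[Co:4](<-[C-:6]#[O+])(<-[P:5](c1ccccc1)(C)C)(<-[C-]#[O+])[CH2:3][CH2:1]c1cc(OC)ccc1-c1n(CC=C)c(=O)c2c(c1)cccc2`. The ligands of Co4 at the start include dimethylphenylphosphine and two carbon monoxide ligands. An arrow shows a ligand atom that lends electrons to the metal, and arrows from neighbouring carbons stand together for one side-on hold. H4 sits on Co4 as a hydride, and C1-C3 is the alkene, with C3 a terminal methylene and C1 carrying an aryl ring. That ring holds a methoxy group and an isoquinolone, whose nitrogen carries an allyl group. What happens here is an insertion of an alkene into a cobalt-hydrogen bond that gives the linear alkyl. On Co4, P5 starts opposite H4. At the start the alkene is already lined up with the bond from Co4 to H4. OrbMol v2 (a neural network potential) gave both geometries and energies; OrbMol v2 imitates ωB97M-V/def2-TZVPD, and a small network trained at this level on similar steps corrected both geometries and energies. The complex was taken as a singlet throughout. One arrangement of the ligands was computed.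

The forecaster was given the drawing, the kind of step, the method and a note on the starting form, but no number. The forecaster read the start as a saturated cobalt hydride and took the insertion to remove the side-on hold of C1 while keeping Co4-C3. That left an unsaturated alkyl with no free ligand to fill the gap, and a weak agostic contact from a hydrogen on C1, possibly H4 itself, recovered only part of the cost. The carbonyls made the metal fairly electron-poor and the hydride mobile, and the phosphine weakened Co4-H4, which pointed to a low barrier. Against that, the ortho isoquinolone twisted the aryl group, hindered hydrogen delivery to C1 and cost styrene-type conjugation, while moving the metal to terminal C3 relieved crowding and partly compensated. A new carbon-hydrogen sigma bond offset what was lost, but the metal ended unsaturated, which suggested a slightly uphill step. At the transition state the forecaster pictured a compact ring of Co4, H4, C1 and C3, with H4 still near cobalt.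

What does the hydrogen shift cost us? The zero is the starting form, with gas-phase electronic energy. We reach a saddle point 5.0 kcal/mol above the start. The path was traced from a single starting conformer. The guess of 10.0 kcal/mol for the barrier ended up 5.0 kcal/mol too high. Counted from the start, the final form is 3.8 kcal/mol higher, and that leaves a barrier of 1.2 kcal/mol for the way back. The guess for the end minus the start, 3.0 kcal/mol, came out 0.8 kcal/mol too low. One barrier of the step, forward or back, lies near the method's error. Zero-point energy is not part of the electronic energies, while a hydrogen moves in this step.

We now follow the atoms along the path. C1-H4 forms, and Co4-H4 and Co4-C1 pass into an agostic contact. C1-H4 is 1.57 Å at the saddle point and 1.26 Å in the product form. The guess for C1-H4 at the saddle point, 1.65 Å, came out 0.08 Å too long. Co4-H4 moves from 1.48 Å in the reactant form to 1.51 Å at the saddle point and to 1.61 Å in the product form. For Co4-H4 at the saddle point the forecast came to 1.55 Å, 0.04 Å too long. Co4-C1 is 2.21 Å in the reactant form, 2.15 Å in the transition state and 2.15 Å in the product form. At the saddle point the angle Co4-H4-C1 comes to 88°. C1-C3 runs from 1.37 Å through 1.41 Å at the transition state to 1.47 Å. Co4-C3 is 2.05 Å at the saddle and 1.98 Å in the product form. Co4-P5 reads 2.15 Å at the saddle, against 2.18 Å in the reactant form and 2.12 Å in the product form. At the transition state Co4-C6 comes to 1.78 Å; it is 1.76 Å in the reactant form and 1.80 Å in the product form. At the end H4 and C1 are held by Co4 in an agostic contact, which the drawing leaves out. Only this one step of the cycle was calculated. The calculation did not choose which carbon ends on cobalt; the drawing set it.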